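Start with the drawing, and read the groups off it with me: `Cl[C:2]1=[CH:6]C[CH:8]=[CH:4]1.N#C[C:1]#[CH:7]>>N#C[C:1]1=[CH:7][C@@H:6]2C[C@H:8]1[CH:4]=[C:2]2Cl`. As drawn, from left to right, this step is a Diels-Alder reaction with an alkyne as the dienophile. What sits at the reacting atoms? The left-hand molecule, `Cl[C:2]1=[CH:6]C[CH:8]=[CH:4]1`, is a five-membered ring with two double bonds, C6-C2 and C4-C8. C6 and C8 are the two ends of the diene; each carries one hydrogen, and a methylene group links them. Chlorine sits on C2, right next to C6, while C4 carries a hydrogen. And the partner, `[CH:7]#[C:1]C#N`? It is a chain of three carbons ending in nitrogen: C7 carries a hydrogen and C1 carries the cyano group. What is new in the product, `N#C[C:1]1=[CH:7][C@@H:6]2C[C@H:8]1[CH:4]=[C:2]2Cl`? Two bonds form: C6-C7 and C8-C1. The chlorine-bearing C2 is therefore a neighbour of C6, the atom bonded to the hydrogen-bearing C7. What is gone? No atom leaves its partner. C6-C2 and C4-C8 each drop to a single bond, and C2-C4 rises to a double bond. C7-C1, a triple bond in the alkyne, is a double bond in the product. The product is one bicyclic molecule: a six-membered ring of C1, C7, C6, C2, C4 and C8, with the methylene group as a bridge between C6 and C8. Electronic energies in the gas phase are used throughout; the two levels differ in how the energy is computed, not in the structures: the geometries are those of B3LYP-D3(BJ)/def2-SVP; reaction energies are differences between the separate, relaxed molecules of the two sides. This step's reaction energy is -36.0 kcal/mol at M06-2X/def2-TZVP and -39.9 kcal/mol at ωB97M-V/def2-TZVP: the reaction energy shifts by -3.9 kcal/mol. Within the class, over 121 counted steps, the median shift is -4.1 kcal/mol, with eight of ten between -5.1 kcal/mol and -3.3 kcal/mol; this step, one of those counted, lies inside that span. Given a further step of the class, the reaction energy at ωB97M-V/def2-TZVP is estimated as the one at M06-2X/def2-TZVP less 4.1 kcal/mol, give or take 1.0 kcal/mol (how far that span reaches from its median); that margin is on the change of level alone. This step by the rule: -36.0 kcal/mol less 4.1 kcal/mol comes to -40.1 kcal/mol; the value computed at ωB97M-V/def2-TZVP is -39.9 kcal/mol, a gap of 0.2 kcal/mol, inside the margin.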